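`[Rh+2:4]<-1<-2<-3<-4(<-[n:5]5c(-c6ccnc[cH:1]6)cc(nc5)Nc5ccc(nc5)C(F)(F)F)(<-[cH]5[cH-]1[cH]4[cH]2[cH]53)[O:3]C(C)=[O:2]`

On both sides of the step the cyclopentadienyl ring stays on Rh4, N5 of the pyrimidine ring stays attached to the metal, and O3 keeps its place on Rh4. The amino bridge and the pyridine ring with its trifluoromethyl group take no part in the change and carry over untouched. The step in full is `[Rh+2:4]<-1<-2<-3<-4(<-[n:5]5c(-c6ccnc[cH:1]6)cc(nc5)Nc5ccc(nc5)C(F)(F)F)(<-[cH]5[cH-]1[cH]4[cH]2[cH]53)[O:3]C(C)=[O:2]>>[Rh+2:4]1<-2<-3<-4<-5(<-[n:5]6cnc(cc6-c6[c:1]1cncc6)Nc1ccc(nc1)C(F)(F)F)(<-[cH]1[cH]5[cH]4[cH]2[cH-]31)<-[O:3]=C(C)[OH:2]`. The step is a metalation of an aromatic carbon by rhodium, with the proton passed to a bound carboxylate. In the starting complex Rh4 holds cyclopentadienyl and acetate. The pyridine ring attached directly to the pyrimidine ring carries C1 and its hydrogen H1, next to the carbon that joins the rings. Both energies and geometries were taken from a neural network potential, OrbMol v2. By the drawing, Rh4-C1 and H1-O2 form, and C1-H1 breaks. The new bond closes a metallacycle that runs from Rh4 through N5, across the link between the rings, to C1. The acetate ends as acetic acid still held at O3, with O2 now carrying the former H1.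

The drawing gives connections alone, and several matters stay open. Where does C1 sit before the hydrogen moves? At the start C1 touches Rh4, although the drawing gives no bond. How does the metal reach its new partner along the path? Rh4-C1 moves from 2.51 Å through 2.21 Å at the top to 2.02 Å. Has the hydrogen left C1 for O2 by the time the barrier is crossed? C1-H1 is 1.09 Å at the outset and 1.28 Å at the top. H1-O2 is 1.40 Å at the top and 0.98 Å at the finish. Does O3 stay on the metal while its partner O2 takes the hydrogen? At the top Rh4-O3 comes to 2.06 Å; it is 2.02 Å at the outset and 2.14 Å at the finish. What line does the hydrogen travel? The angle C1-H1-O2 is 165° at the top. How does the metal sit between its partners? At the top the angle O3-Rh4-C1 comes to 102°. What bite does the new ring have? The angle N5-Rh4-C1 passes from 77° at the top to 79° at the finish. Which form of the complex sets the zero? The barrier is counted from the form with a free carboxylate arm, not from the chelate.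

Energies come last. OrbMol v2 aims to copy ωB97M-V/def2-TZVPD, and a small network trained at that level on like steps corrected the electronic energies. The complex is a cation with one charge, taken without a counterion. Electronic energies hold no zero-point energy, and a hydrogen moves in this step. Counting starts at the starting minimum, in gas-phase electronic energy. The step has a barrier of 3.9 kcal/mol. The path started from one initial conformer. The end lies 17.0 kcal/mol below the start.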